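I begin at the reactant end of the path. The step as drawn is `CC(C)[CH2:6][C:1][N:4](C)C>>CC(C)/[CH:6]=[CH:1]/[N:4](C)C`. I read the left side atom by atom. C1 is bonded to two atoms, C6 and N4, and carries no hydrogen. N4 carries two methyl groups. C6 carries an isopropyl group and two hydrogens, and one of those hydrogens is H6. That settles the left side.

Now the right side. C6 and C1 are joined by a double bond. The former H6 sits on C1. C1 is still bonded to N4. C6 keeps its isopropyl group and one hydrogen. The two methyl groups stay on N4.

As drawn, from left to right, this step is a 1,2-shift of hydrogen in a singlet carbene.

I commit to the bookkeeping. H6-C6 breaks. H6-C1 forms. C6-C1 rises to a double bond. H6 is the one atom that changes its partner. Every drawn change touches C1 or C6.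

What stays open is the path between the two ends: where its top lies and how high it stands. I take these in turn. I fix my terms now. The level is B3LYP-D3(BJ)/def2-SVP in the gas phase, the energies are given in electronic energy and a barrier is counted from the minimum at the reactant end of the path, unless something else is named. Bond orders are Wiberg bond orders in the IAO basis.

I walk the path from the reactant end. The bonds to look at are H6-C6 and H6-C1. 26% into the stretch of the path in which the bonds change, the electronic energy at B3LYP-D3(BJ)/def2-SVP in the gas phase stands at 16.8 kcal/mol above the minimum at the reactant end of the path; H6-C1 is 1.56 Å long (bond order 0.15), H6-C6 is 1.16 Å long (0.76).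

I go on to the top. Where does the transition state lie? The transition state is reached at 57% of the stretch of the path in which the bonds change. How far have the bonds come there? At the transition state the two forming and breaking bonds stand, on average, at 54% of their change in bond order; under 40% counts as early and over 60% as late, so it is central; the per cent of the stretch measures something else, the place on the way. How high is the barrier? The climb comes out as a 28.9 kcal/mol barrier at B3LYP-D3(BJ)/def2-SVP in the gas phase, in electronic energy, above the minimum at the reactant end of the path. Beside it stands a 31.1 kcal/mol barrier at ωB97M-V/def2-TZVP//B3LYP-D3(BJ)/def2-SVP in the gas phase, in electronic energy, above the minimum at the reactant end of the path.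

Along the path the bonds change in one stage.

I walk on past the transition state, towards the product end. I read H6-C1 and H6-C6 again. 97% into the stretch of the path in which the bonds change, the electronic energy at B3LYP-D3(BJ)/def2-SVP in the gas phase stands at 4.8 kcal/mol above the minimum at the reactant end of the path; H6-C1 is 1.13 Å long (bond order 0.88), H6-C6 is 1.76 Å long (0.05). At 97% of that stretch the path is not yet at its end: the energy there lies 38.9 kcal/mol above the minimum at the product end of the path. Then comes a reaction energy of -34.1 kcal/mol at B3LYP-D3(BJ)/def2-SVP in the gas phase, in electronic energy, between the minima at the two ends of the path.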